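Start with what the drawing itself can settle. The step is `C[C:5](C)=[S+:6][O-:7].CC(C)OC[C:4]#[CH:2]>>CC(C)OC[C:4]1=[CH:2][C:5](C)(C)[S:6][O:7]1`. C5 carries two methyl groups and is double-bonded to S6, and S6 is bonded to O7; S6 has the formal positive charge and O7 the formal negative one. On the other partner, C2 is the terminal alkyne carbon and bears a hydrogen, while C4 carries a methylene group whose ether oxygen bears an isopropyl group. Two bonds must form, C5-C2 and O7-C4. C5-S6 drops to a single bond, and the C2-C4 triple bond drops to a double bond. The product has a ring of five atoms: C4, C2, C5, S6 and O7. As drawn, from left to right, this step is a 1,3-dipolar cycloaddition of a sulfine (a thiocarbonyl oxide) to an alkyne.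

None of this says what the step costs, and three things remain open. How high is the barrier? Counted from where? And does the figure stay put when the geometries are kept and the energy method changes?

A figure needs its terms stated before anyone can trust it. Here the level is ωB97M-V/def2-TZVP//B3LYP-D3(BJ)/def2-SVP in the gas phase, energies are told in electronic energy and a barrier is measured from the separated molecules, save where something else is named. The step then has a 21.6 kcal/mol barrier above the separated molecules, in electronic energy at ωB97M-V/def2-TZVP//B3LYP-D3(BJ)/def2-SVP in the gas phase.

That settles the height for one zero only. Two partners can also be counted from the complex they form at the reactant end of the path, a starting point of its own. The same saddle point carries a 27.5 kcal/mol barrier above the complex of the two partners, in electronic energy at ωB97M-V/def2-TZVP//B3LYP-D3(BJ)/def2-SVP in the gas phase. How far apart do the two zeros lie? Counted from the complex of the two partners the barrier in electronic energy at B3LYP-D3(BJ)/def2-SVP in the gas phase is 9.9 kcal/mol higher than counted from the separated molecules. The depth of the complex is no sharp number here: in a double-zeta basis close partners borrow each other's basis functions, and that lowers both the complex and the transition state by a few kcal/mol against the separated molecules.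

Now the remaining question: the geometries stay fixed, and only the energy evaluation changes. What does each method return? The barrier in electronic energy above the separated molecules in the gas phase, always with the saddle point and the minima on both sides as optimised at B3LYP-D3(BJ)/def2-SVP, comes to 11.9 kcal/mol at B3LYP-D3(BJ)/def2-SVP, 16.7 kcal/mol at M06-2X/6-311+G(d,p), 14.3 kcal/mol at M06-2X/6-31G(d), 16.8 kcal/mol at ωB97X-D/def2-SVP and 21.6 kcal/mol at ωB97M-V/def2-TZVP.

How far does each one stand from the number of the method that made the geometries? With B3LYP-D3(BJ)/def2-SVP as the reference, M06-2X/6-31G(d)//B3LYP-D3(BJ)/def2-SVP gives a barrier, counted from the separated molecules, that is 2.4 kcal/mol higher, in electronic energy in the gas phase. With B3LYP-D3(BJ)/def2-SVP as the reference, M06-2X/6-311+G(d,p)//B3LYP-D3(BJ)/def2-SVP gives a barrier, counted from the separated molecules, that is 4.8 kcal/mol higher, in electronic energy in the gas phase. With B3LYP-D3(BJ)/def2-SVP as the reference, ωB97X-D/def2-SVP//B3LYP-D3(BJ)/def2-SVP gives a barrier, counted from the separated molecules, that is 4.9 kcal/mol higher, in electronic energy in the gas phase.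

A barrier says nothing about the other end of the path, so one thing is still to be asked. What lies at the product end, with `CC(C)OCC1=CC(C)(C)SO1` formed?

The step has a reaction energy that comes to -44.5 kcal/mol between the minima at the two ends of the path, in electronic energy at ωB97M-V/def2-TZVP//B3LYP-D3(BJ)/def2-SVP in the gas phase. The same path has a reaction energy that comes to -52.1 kcal/mol between the minima at the two ends of the path, in electronic energy at B3LYP-D3(BJ)/def2-SVP in the gas phase.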